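Start with what sits around the reacting atoms in `COC(=O)[C:1](/[CH:9]=[N:4]/C1CCC1)=[N+:2]=[N-:3]>>COC(=O)[c:1]1[cH:9][n:4](C2CCC2)[n:3][n:2]1`. C1 carries the methyl ester group and the diazo unit, with N2 bound to it and N3 at the open end of the chain. C1 is also joined to C9, a carbon with one hydrogen, and C9 is double-bonded to N4. N4 bears the cyclobutyl group. What has to happen? The two end nitrogens of this chain, N3 and N4, have to meet, so one new bond forms, N4-N3. The drawn product has a five-membered ring. Keep your eye as well on N4-C9, C9-C1 and N2-N3, which lie along that ring.

The step drawn here, read from left to right, is a ring closure of an alpha-diazoimine to a 1,2,3-triazole.

What would you expect from the structures alone? The forecaster reasoned that the closure would be strongly exothermic, with a high-energy diazo unit used up and a stabilised ring gained. The forecaster thought that a rotation about C9-C1 should be the only preparation needed, at small cost. It reasoned that the ester group on C1 would raise the barrier somewhat without blocking the step. The forecaster judged that the cyclobutyl group on N4 should help the nitrogen lone pair attack. It inferred that an exothermic closure should leave the forming bond long at the transition state.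

Now go to the saddle point. How long is N4-N3 there? The optimised structure has an N4-N3 distance of 2.27 Å at the transition state. The forecast of 2.02 Å for N4-N3 is 0.25 Å shorter than the calculated value. The closed ring has an N4-N3 distance of 1.35 Å at the product end of the path.

Charges are IAO charges and bond orders are Wiberg bond orders in the IAO basis, at B3LYP-D3(BJ)/def2-SVP. How far has the bond come? N4-N3 has made 22% of its change in bond order at the transition state. Along the ring, the computed structure has N4-C9 with a bond order of 1.77, C9-C1 with a bond order of 1.13 and N2-N3 with a bond order of 2.26. Where does that place the saddle point? The saddle point is early, and the path has a single stage.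

How high is the climb to it? The level is M06-2X/def2-TZVP//B3LYP-D3(BJ)/def2-SVP in the gas phase and the energies are given in electronic energy, unless something else is named; a barrier is counted from the reactant at its lowest located minimum. The calculation gives a barrier of 12.0 kcal/mol in electronic energy above the reactant at its lowest located minimum at M06-2X/def2-TZVP//B3LYP-D3(BJ)/def2-SVP in the gas phase. The blind forecast of 13.0 kcal/mol for the barrier in electronic energy above the reactant at its lowest located minimum at M06-2X/def2-TZVP//B3LYP-D3(BJ)/def2-SVP in the gas phase lies 1.0 kcal/mol over the calculated value and counts as a hit. Where does the step end? For the whole step, the calculation reports a reaction energy in electronic energy between the separate, relaxed molecules of the two sides at M06-2X/def2-TZVP//B3LYP-D3(BJ)/def2-SVP in the gas phase that comes to -19.9 kcal/mol.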